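Here is your step, `CC(=O)[C:2]#[N+:7][S-:4].FC(F)(F)Oc1ccc([C:5]#[N:3])cc1>>CC(=O)[c:2]1[n:7][s:4][c:5](-c2ccc(OC(F)(F)F)cc2)[n:3]1`, and the bonds you have to make are C2-N3 and S4-C5. Every pair of atoms bonded on the left stays bonded on the right, and the drawing shows no bond lost. As drawn, from left to right, this step is a 1,3-dipolar cycloaddition of a nitrile sulfide to a nitrile. Partner A is `CC(=O)[C:2]#[N+:7][S-:4]`, which bears C2, S4 and N7, and partner B is `[N:3]#[C:5]c1ccc(OC(F)(F)F)cc1`, which bears N3 and C5.

What sits on the reacting atoms? C2 carries the acetyl group and is triple-bonded to N7, which bears a formal plus charge, and S4, joined to N7, bears the formal minus charge. C5 carries the aryl ring with its trifluoromethoxy group, and N3, triple-bonded to C5, carries nothing else. The product on the right holds a five-membered ring.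

That leaves you with some questions. How long are the two new bonds at the saddle point? Does either partner hand electrons to the other? What does it cost to bend each partner into shape? And how high is the climb, and where does the step end?

Take the saddle point. It has a single imaginary frequency of 304i cm-1, and the optimised structure shows 2.03 Å for C2-N3 and 2.73 Å for S4-C5 at the transition state. Now compare the finished ring, which has a C2-N3 distance of 1.37 Å at the product end of the path and an S4-C5 distance of 1.76 Å.

Charges are IAO charges and bond orders are Wiberg bond orders in the IAO basis. How far has each new bond come? You find C2-N3 with a bond order of 0.31 at the transition state and S4-C5 with a bond order of 0.22. For the two bonds that were drawn triple, the calculation has C2-N7 with a bond order of 2.15 and N3-C5 with a bond order of 2.56. C2-N3 stands at 25% of its change in bond order, and S4-C5 stands at 19% of its change in bond order. The transition state is early.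

Now the electrons. Does either partner hand charge across? The calculation assigns a net charge of 0.02 e on partner A at the transition state and a net charge of -0.02 e on partner B at the transition state. And the frontier orbitals? The gap from the HOMO of partner A to the LUMO of partner B at B3LYP-D3(BJ)/def2-SVP, 4.7 eV, and the gap from the HOMO of partner B to the LUMO of partner A at B3LYP-D3(BJ)/def2-SVP, 4.7 eV, are about the same.

Energies come next. What follows is electronic energy at B3LYP-D3(BJ)/def2-SVP in the gas phase wherever nothing else is named, with each barrier counted from the complex of the two partners. What does it cost to bend each partner? The electronic distortion energy of partner A at B3LYP-D3(BJ)/def2-SVP in the gas phase, 14.5 kcal/mol, is larger than that of partner B, 5.3 kcal/mol. Against that cost stands an electronic interaction energy of -17.3 kcal/mol between the two distorted partners at the transition state at B3LYP-D3(BJ)/def2-SVP in the gas phase.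

How high is the climb, then? In the calculation, on the geometries optimised at B3LYP-D3(BJ)/def2-SVP, the saddle point's and those of the minima on both sides, the barrier in electronic energy above the complex of the two partners in the gas phase comes to 11.9 kcal/mol at B3LYP-D3(BJ)/def2-SVP, 11.8 kcal/mol at B3LYP-D3(BJ)/6-31G(d), 15.9 kcal/mol at ωB97X-D/6-311+G(d,p) and 16.2 kcal/mol at ωB97X-D/def2-TZVP. As for its shape, the path runs in one stage. The step ends with a reaction energy of -44.7 kcal/mol in electronic energy between the minima at the two ends of the path at B3LYP-D3(BJ)/def2-SVP in the gas phase.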